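A: Reading `NC(=O)[CH2:5][CH2:9][CH2:2][OH:6]>>[O:6]=[CH2:2].[H][H].NC(=O)[CH:5]=[CH2:9]`, one bond forms, H5-H6. Three bonds break: C5-H5, C9-C2 and O6-H6. C5-C9 rises to a double bond and C2-O6 rises to a double bond. The products are `C=O`, `[H][H]` and `C=CC(N)=O`.

B: What sits on the reacting atoms?

A: C5 bears the amide group and H5. C9 is a methylene between C5 and C2. C2 bears the hydroxyl oxygen O6, which holds H6.

B: So H5, C5, C9, C2, O6 and H6 close a loop once the two hydrogens meet. How many atoms does the ring have at the saddle point?

A: Six, the reacting atoms themselves. The open questions are these. How long is each changing bond at the saddle point? How far has each come? Which side does the saddle point look like?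

The data set of Grambow, Pattanaik and Green reports no path followed down from this saddle point; it checked that the motion of the imaginary mode fits the bonds that change. The saddle point and the energies at ωB97X-D3/def2-TZVP are the set's: electronic energies in the gas phase, each side as the set optimised it, the molecules of a side together as one complex. Ours, at B3LYP-D3(BJ)/def2-SVP on the set's geometries, are the bond orders (Wiberg, IAO basis), the IAO charges and any energy named at that level.

B: Lengths, then.

A: The optimised saddle point has H5-H6 at 0.84 Å and C5-H5 at 1.62 Å and C9-C2 at 2.14 Å and O6-H6 at 1.41 Å at the transition state.

B: What are the references for those lengths?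

A: For the carbon-carbon bond, the optimised structure has C9-C2 at 1.52 Å in the reactant. For the hydrogen pair, it has H5-H6 at 0.75 Å in the products' complex.

B: How do the two bonds to hydrogen compare in progress?

A: In bond order, at the transition state, C5-H5 and O6-H6 are about equally far along. In shares, C5-H5 has made 71% of its change in bond order at the transition state, and O6-H6 has made 68% of its change in bond order.

B: And the carbon-carbon bond against the new hydrogen-hydrogen bond?

A: C9-C2 and H5-H6 are about equally far along at the transition state.

B: Do the two bonds that turn double show it at the saddle point?

A: The Wiberg analysis gives a C5-C9 bond order of 1.50 at the transition state and a C2-O6 bond order of 1.52.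

B: H5 comes off carbon and H6 off oxygen. What charge does each carry?

A: For H5 the charges are 0.14 e on H5 in the reactant and -0.03 e on H5 at the transition state. For H6 they are 0.35 e on H6 in the reactant and 0.14 e on H6 at the transition state.

B: Which side does the saddle point look like?

A: Across the ring, the four forming and breaking bonds have made 65% of their change in bond order on average, and the transition state is late.

B: How high is the barrier?

A: The calculation finds a barrier of 93.1 kcal/mol above the reactant.

B: How do the two sides compare?

A: The two sides differ by a reaction energy that comes to 53.9 kcal/mol.

B: And the way back?

A: That leaves a 39.2 kcal/mol reverse barrier above the products' complex.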